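I start from the drawing: `[N-:4]=[N+:1]=[O:7].C[C:6](C)=[CH:2]C(=O)C(F)(F)F>>C[C:6]1(C)[O:7][N:1]=[N:4][C@@H:2]1C(=O)C(F)(F)F`. The forecaster thought of a weak and rather inert dipole at its first look. The step drawn here, read from left to right, is a 1,3-dipolar cycloaddition of nitrous oxide to an alkene. Partner A is `[N-:4]=[N+:1]=[O:7]`, which bears N1, N4 and O7, and partner B is `C[C:6](C)=[CH:2]C(=O)C(F)(F)F`, which bears C2 and C6.

I read the drawing slowly. N1 stands in the middle of the chain of partner A, with N4 at one end and O7 at the other. C6 carries two methyl groups. C2 carries one hydrogen and a carbonyl group, and that carbonyl group carries the trifluoromethyl group. Two bonds form, O7-C6 and N4-C2. The product ring holds C6, O7, N1, N4 and C2, five atoms. O7-N1 drops to a single bond. C6-C2 drops to a single bond.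

Now the forecaster's route. The forecaster reasoned that partner A would have low-lying occupied orbitals and a poorly matched unoccupied set. It reasoned that bringing two molecules together would put an entropic penalty on top of the electronic barrier. The forecaster argued, wrongly, that the trifluoromethyl ketone would make C2 the electrophilic site; such a group makes the far carbon, C6, the electrophilic one. From that mistaken premise it expected the nucleophilic N4 to attack C2. It reasoned that the two methyl groups on C6 would hinder the approach of O7. It expected O7-C6 to be noticeably longer than N4-C2 at the transition state. It judged that the ring would be only partly developed there. It concluded that the transition state would be central.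

I go to the calculation now, one question at a time. Height comes first. The setting, unless another is named: free energy (harmonic, 1 M), PBE0-D3(BJ)/def2-TZVP//B3LYP-D3(BJ)/def2-SVP, the gas phase, with a barrier measured from the separated molecules. I begin with a barrier of 24.9 kcal/mol above the separated molecules, in electronic energy at B3LYP-D3(BJ)/def2-SVP in the gas phase. On the geometries optimised at B3LYP-D3(BJ)/def2-SVP, the saddle point's and those of the minima on both sides, the barrier in free energy (harmonic, 1 M) above the separated molecules in the gas phase comes to 35.8 kcal/mol at B3LYP-D3(BJ)/def2-SVP, 33.6 kcal/mol at B3LYP-D3(BJ)/6-31G(d), 39.7 kcal/mol at B3LYP-D3(BJ)/def2-TZVP, 43.9 kcal/mol at ωB97X-D/def2-TZVP and 39.1 kcal/mol at PBE0-D3(BJ)/def2-TZVP. The blind forecast of 37.0 kcal/mol for the barrier in free energy (harmonic, 1 M) above the separated molecules at PBE0-D3(BJ)/def2-TZVP//B3LYP-D3(BJ)/def2-SVP in the gas phase was 2.1 kcal/mol too low.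

I stay with energies for a moment. For the step as a whole I take a reaction energy that comes to 12.3 kcal/mol between the separate, relaxed molecules of the two sides, in free energy (harmonic, 1 M) at PBE0-D3(BJ)/def2-TZVP//B3LYP-D3(BJ)/def2-SVP in the gas phase. What about the medium? Going from the gas phase to the SMD (solvation model based on density) continuum model of acetonitrile at B3LYP-D3(BJ)/def2-SVP, in electronic energy, moves the barrier, counted from the separated molecules, by 0.6 kcal/mol: the two values count as about the same. Who pays for the climb? The electronic distortion energy of partner A at B3LYP-D3(BJ)/def2-SVP in the gas phase, 36.7 kcal/mol, is larger than that of partner B, 11.4 kcal/mol. The two partners then meet with an electronic interaction energy of -23.1 kcal/mol between the two distorted partners at the transition state at B3LYP-D3(BJ)/def2-SVP in the gas phase.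

Geometry is next. At the saddle point the reacting atoms form a ring of five atoms, and the carbonyl group on C2 is s-cis. I take the oxygen end now. My yardstick there is O7-C6 measuring 1.46 Å at the product end of the path. Against it stands O7-C6 measuring 1.97 Å at the transition state. The forecast of 2.45 Å for O7-C6 was 0.48 Å too long.

I move to the nitrogen end and do the same. The yardstick is N4-C2 measuring 1.47 Å at the product end of the path. The saddle point has N4-C2 measuring 2.04 Å at the transition state. For this bond, the forecast of 2.05 Å for N4-C2 was 0.01 Å too long, which counts as a hit.

Lengths are done, so I turn to electrons. The bond orders are of Wiberg's kind, in the IAO basis and the charges are IAO charges, at B3LYP-D3(BJ)/def2-SVP. The new bonds show a bond order of 0.38 for O7-C6 at the transition state and a bond order of 0.43 for N4-C2. The old framework shows a bond order of 1.35 for O7-N1 and a bond order of 1.32 for C6-C2. Charge has moved as well: partner A has taken up 0.14 e of charge at the transition state. How far have the new bonds come? O7-C6 has covered 43% of the way to its product bond order at the transition state. N4-C2 has covered 44% of the way to its product bond order. On average the two forming bonds stand at 44% of their change in bond order. The blind forecast that the transition state would be central holds: this is a central transition state.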